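`CC(C)(C)[C@@H:6]([CH:7]=[CH2:2])[O:9][C:1](C)=[CH2:8]`

Let us start with the ring of atoms in which the bonds change. We go round it on the board: C1, O9, C6, C7, C2, C8, and back to C1. In the reactant `CC(C)(C)[C@@H:6]([CH:7]=[CH2:2])[O:9][C:1](C)=[CH2:8]` that loop is open between the two methylene ends, C8 and C2. O9 ties the enol ether carbon C1 to C6, the carbon that carries the tert-butyl group and the vinyl group. C1 also holds a methyl group.

Now we push the bonds round. C8-C2 forms. O9-C6 breaks. C1-O9 rises to a double bond, and that gives us the ketone. C6-C7 rises to a double bond, the new alkene next to the tert-butyl group. C8-C1 drops to a single bond, and C7-C2 drops to a single bond. What we draw at the end is `CC(C)(C)/[CH:6]=[CH:7]/[CH2:2][CH2:8][C:1](C)=[O:9]`, an open chain with the carbonyl group at one end and the alkene at the other.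

At the saddle point the reacting atoms form a ring of six atoms, and the optimised structure has it as a boat. That geometry, and the minima on both sides of it, were found at B3LYP-D3(BJ)/def2-SVP in the gas phase. Every other level we look at is a single point on those structures.

So here is what we want to know. How high is the barrier of this step? And how does that number differ when we go to another level?

We fix our convention before any number goes on the board: unless something else is named, an energy here is an electronic energy at B3LYP-D3(BJ)/def2-SVP in the gas phase, and a barrier is counted from the reactant at its lowest located minimum.

We take the shifts before the barriers themselves. We begin with the level that shares the name of the geometry's own: in electronic energy in the gas phase, the change from B3LYP-D3(BJ)/def2-SVP to B3LYP/6-31G(d)//B3LYP-D3(BJ)/def2-SVP moves the barrier, counted from the reactant at its lowest located minimum, by 1.0 kcal/mol, which counts as about the same. Next comes the third level: in electronic energy in the gas phase, the change from B3LYP-D3(BJ)/def2-SVP to PBE0-D3(BJ)/def2-SVP//B3LYP-D3(BJ)/def2-SVP raises the barrier, counted from the reactant at its lowest located minimum, by 3.4 kcal/mol.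

Now the barriers, in the same order of levels: keeping the structures of the saddle point and of the minima on both sides as B3LYP-D3(BJ)/def2-SVP gave them, the barrier in electronic energy above the reactant at its lowest located minimum in the gas phase is 27.5 kcal/mol at B3LYP-D3(BJ)/def2-SVP, 28.5 kcal/mol at B3LYP/6-31G(d) and 30.9 kcal/mol at PBE0-D3(BJ)/def2-SVP.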